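`C/[CH:2]=[CH:5]\[C:4](N)=[CH2:8]`

Both reactants are open chains of four reacting carbons, C8, C4, C5 and C2, and both carry an amino group on C4. In the methyl member, `C/[CH:2]=[CH:5]\[C:4](N)=[CH2:8]`, the end carbon C2 bears a methyl group. In the amino member, `N[C:4](=[CH2:8])/[CH:5]=[CH:2]\N`, C2 bears a second amino group. Nothing else differs.

What must happen? The new bond C2-C8 forms and closes a ring of four carbons, as drawn in `C/[CH:2]=[CH:5]\[C:4](N)=[CH2:8]>>C[CH:2]1[CH2:8][C:4](N)=[CH:5]1`. The varied group therefore sits directly on an atom that receives a new bond, and C2 ends as a saturated carbon.

Which member should close with the lower barrier? The forecaster reasoned that an amino group on C2 would be conjugated with the C5-C2 double bond, and that this conjugation would be thrown away once C2 became saturated. It reasoned that a methyl group would have little of this kind to give up. The forecaster argued also that C8 should already be the nucleophilic end of the unit built on C4, so that a second strong donor on C2 would give a mismatched pair of reacting carbons, but here it mistook C2 for a second nucleophilic end: a donor on C2 enriches C5 and C8, not C2 itself. It thought as well that a strong donor turned inward at the rotating end would be the disfavoured arrangement. From all this the forecaster expected the methyl member to have the lower barrier.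

A word on conventions: unless something else is named, an energy here is an electronic energy at ωB97M-V/def2-TZVP on geometries from B3LYP-D3(BJ)/def2-SVP in the gas phase, and a barrier is counted from the minimum at the reactant end of the path. On the order of the two members, the blind forecast that the methyl member would have the lower barrier holds: the barrier in electronic energy above the minimum at the reactant end of the path at ωB97M-V/def2-TZVP//B3LYP-D3(BJ)/def2-SVP in the gas phase for the amino member, 54.8 kcal/mol, is higher than that for the methyl member, 46.3 kcal/mol.

How wide is the gap? In the calculation, the barrier in electronic energy above the minimum at the reactant end of the path at ωB97M-V/def2-TZVP//B3LYP-D3(BJ)/def2-SVP in the gas phase of the amino member lies 8.5 kcal/mol above that of the methyl member. The blind forecast of 4.0 kcal/mol for the gap by which the methyl member would lie below the other, both barriers taken in electronic energy above the minimum at the reactant end of the path at ωB97M-V/def2-TZVP//B3LYP-D3(BJ)/def2-SVP in the gas phase, came out 4.5 kcal/mol too small.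

Where along the path do the saddle points lie? By the computed structures, the transition state is central in both members.

What sits on the two carbons that meet? For what follows, the charges are IAO charges and the bond orders are of Wiberg's kind, in the IAO basis, at B3LYP-D3(BJ)/def2-SVP. At the carbon that bears the varied group, the charge on C2 at the transition state of the amino member, 0.04 e, is more positive than that at the transition state of the methyl member, -0.05 e. At its partner, the charge on C8 at the transition state of the amino member, -0.37 e, is more negative than that at the transition state of the methyl member, -0.34 e.

Where does each step end? Between the closed ring and the open chain, the reaction energy in electronic energy between the minima at the two ends of the path at ωB97M-V/def2-TZVP//B3LYP-D3(BJ)/def2-SVP in the gas phase for the amino member, 11.7 kcal/mol, is higher than that for the methyl member, 4.9 kcal/mol.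

What does the geometry's own method say about the two barriers? The methyl member has a barrier of 45.2 kcal/mol in electronic energy above the minimum at the reactant end of the path at B3LYP-D3(BJ)/def2-SVP in the gas phase for the methyl member. The amino member has a barrier of 54.6 kcal/mol in electronic energy above the minimum at the reactant end of the path at B3LYP-D3(BJ)/def2-SVP in the gas phase for the amino member.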